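`CC[C@@:8]1(c2ccc([N+](=O)[O-])cc2)[CH2:9][C:5](=O)[O:1]1>>CC[C:8](c1ccc([N+](=O)[O-])cc1)=[CH2:9].O=[C:5]=[O:1]`

`CC[C@@:8]1(C2CC2)[CH2:9][C:5](=O)[O:1]1>>CC[C:8](C1CC1)=[CH2:9].O=[C:5]=[O:1]`

The two reactions drawn here belong to one class: read from left to right, each is a loss of carbon dioxide from a beta-lactone ([2+2] cycloreversion to an alkene).

The single change between the two structures is the group on C8: the 4-nitrophenyl member carries a 4-nitrophenyl group there, the cyclopropyl member a cyclopropyl group. The 4-nitrophenyl group is a benzene ring with a nitro group opposite the point of attachment. The cyclopropyl group is a three-membered carbon ring, attached through one of its carbons. Each starting material is built on a four-membered lactone ring of three carbons and one oxygen. Going round that ring, O1 is bonded to the carbonyl carbon C5, C5 to the methylene carbon C9, C9 to C8, and C8 back to O1. C8 also bears an ethyl group, in both members. In both reactions two bonds break, C9-C5 and C8-O1. C9-C8 rises to a double bond, and O1-C5 rises to a double bond. The changed group is bonded directly to C8, which makes it a substituent on a reacting atom: C8 is one end of the breaking C8-O1 bond and one end of the new double bond. The ring opens into two molecules. One is an alkene with a terminal methylene at C9, and with the ethyl group and the changed group both on C8. The other is carbon dioxide, made up of C5, O1 and the carbonyl oxygen.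

All barriers here are electronic energies in the gas phase; a barrier means, for both members, the height above the reactant at its lowest located minimum; each structure is the one optimised at B3LYP-D3(BJ)/def2-SVP, whatever the level of its energy; a gap is called only where it is larger than 1.0 kcal/mol.

At B3LYP-D3(BJ)/def2-SVP, the 4-nitrophenyl member has a barrier of 34.3 kcal/mol and the cyclopropyl member one of 31.4 kcal/mol: the cyclopropyl member has the lower one, by 2.9 kcal/mol.

At B3LYP-D3(BJ)/def2-TZVP one finds a barrier of 30.6 kcal/mol for the 4-nitrophenyl member and of 26.7 kcal/mol for the cyclopropyl member; between the two lies a gap of 3.9 kcal/mol, the cyclopropyl member being the lower.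

The 4-nitrophenyl member's barrier moves by -3.7 kcal/mol from B3LYP-D3(BJ)/def2-SVP to B3LYP-D3(BJ)/def2-TZVP, the cyclopropyl member's by -4.7 kcal/mol; taken as the cyclopropyl member's barrier less the 4-nitrophenyl member's, the gap is -2.9 kcal/mol at B3LYP-D3(BJ)/def2-SVP and -3.9 kcal/mol at B3LYP-D3(BJ)/def2-TZVP, a move of 1.0 kcal/mol.

Across 196 counted pairs of 106 reactions in this class, by size, the median move is 3.4 kcal/mol for a barrier and 0.5 kcal/mol for a gap, and eight gaps of ten move by 1.0 kcal/mol or less; the order that is called at B3LYP-D3(BJ)/def2-SVP, in 151 pairs, stands at B3LYP-D3(BJ)/def2-TZVP in 140, is turned round in none and is too close to call in 11; the count holds this pair too.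

Where a further pair of the class comes in, the gap at B3LYP-D3(BJ)/def2-SVP stands for the gap at B3LYP-D3(BJ)/def2-TZVP, give or take 1.0 kcal/mol in eight cases of ten; the barriers themselves move at least twice as far: 3.4 kcal/mol in the median against 0.5 kcal/mol; how true either level is lies outside these numbers.

The gap of this pair moves by 1.0 kcal/mol, which lies within the 1.0 kcal/mol of eight in ten; the cyclopropyl member has the lower barrier at B3LYP-D3(BJ)/def2-SVP and at B3LYP-D3(BJ)/def2-TZVP alike: the order holds.

How often such an estimate holds was counted on some computed cases of the class; for further cases it may hold less often.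

B3LYP-D3(BJ)/def2-TZVP puts the barriers too low: on the same geometries ωB97M-V/def2-TZVP gives 41.0 kcal/mol for the 4-nitrophenyl member and 35.6 kcal/mol for the cyclopropyl member.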